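Question: for the addition of `CC(=O)C#[N+][O-]` to `C/C=C/C=O`, follow the reaction along its computed path and state where the transition state lies, how the two new bonds develop and how high the barrier is.

Start at the reactant end, with both molecules as drawn. The labelled reaction is `CC(=O)[C:9]#[N+:1][O-:4].C/[CH:3]=[CH:5]/C=O>>CC(=O)[C:9]1=[N:1][O:4][C@H:3](C)[C@H:5]1C=O`. In `CC(=O)[C:9]#[N+:1][O-:4]` the carbon C9 carries an acetyl group and is triply bonded to N1. N1 bears a formal positive charge and is singly bonded to O4, which bears a formal negative charge. In `C/[CH:3]=[CH:5]/C=O` the carbon C3 carries a methyl group and is doubly bonded to C5, which carries the aldehyde group. The product `CC(=O)[C:9]1=[N:1][O:4][C@H:3](C)[C@H:5]1C=O` holds a ring of five atoms made of C9, N1, O4, C3 and C5.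

Comparing the two sides of the equation gives the bonds that change. C9-C5 forms. O4-C3 forms. C9-N1 drops to a double bond, and C5-C3 drops to a single bond. At the transition state the reacting atoms form a ring of five atoms.

Three things are open. Does the path pass through an intermediate? Where on the path does the energy reach its top? How far has each of the new bonds come at the points that can be inspected?

Two conventions are needed for what comes next. For the bonds, by bond order is meant the Wiberg bond order in the IAO basis. For the energies, barriers are counted from the complex of the two partners; unless something else is named they are given in electronic energy, in the gas phase, at B3LYP-D3(BJ)/def2-SVP.

On the course of the path as a whole, the path runs in one stage.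

Now walk along it. The thing to look at on the way up is the pair of contacts between the ends of the three-atom unit and the two alkene carbons: how long each one is, and what bond order it already carries. In the calculation, at 24% of the stretch of the path in which the bonds change the electronic energy at B3LYP-D3(BJ)/def2-SVP in the gas phase is 12.7 kcal/mol above the complex of the two partners, with C9-C5 at 2.38 Å (bond order 0.15), O4-C3 at 2.35 Å (0.15).

The next thing to locate is the top of the profile. The computed profile shows that the transition state lies at 39% of the stretch of the path in which the bonds change. As for its character, judged by how far the bond changes have come, the transition state is early.

Beyond the top, the question is where each new bond passes the midpoint of its change. For the carbon-carbon contact, C9-C5 reaches half of its change at 52% of the stretch of the path in which the bonds change. For the oxygen-carbon contact, O4-C3 reaches half of its change at 57% of that stretch.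

On the product side, look again at the same two distances and bond orders, and at where the energy stands relative to the starting complex. The optimised path has it that at 76% of the stretch of the path in which the bonds change the electronic energy at B3LYP-D3(BJ)/def2-SVP in the gas phase is 2.7 kcal/mol below the complex of the two partners, with C9-C5 at 1.78 Å (bond order 0.78), O4-C3 at 1.86 Å (0.64).

What remains is the height of the climb. The path's own level yields a barrier in electronic energy above the complex of the two partners at B3LYP-D3(BJ)/def2-SVP in the gas phase that comes to 14.5 kcal/mol. A single-point energy on the same geometries returns a barrier in electronic energy above the complex of the two partners at ωB97M-V/def2-TZVP//B3LYP-D3(BJ)/def2-SVP in the gas phase that comes to 17.0 kcal/mol.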